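`CCOC(=O)[C:8]1([S@@:3](C)=[O:5])CC[CH2:2]1`

The reactant is built on a four-membered carbon ring. C8 carries two groups: the ethyl ester group and a methylsulfinyl group bound through S3, whose oxygen is O5. C2, the ring neighbour of C8, carries H2. The step as drawn is `CCOC(=O)[C:8]1([S@@:3](C)=[O:5])CC[CH2:2]1>>CCOC(=O)[C:8]1=[CH:2]CC1.C[S:3][OH:5]`. Comparing the two sides, H2-O5 forms, H2-C2 breaks and C8-S3 breaks. C2-C8 rises to a double bond, and S3-O5 drops to a single bond. The four-membered ring stays closed. S3 leaves with its methyl group, O5 and H2 in one small molecule. The chain from O5 through S3 and C8 to C2 links the atom that takes H2 to the atom that gives it up. The step drawn here, read from left to right, is a sulfoxide syn elimination.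

How high is the saddle point of this step? From which point on the path is that height counted? How far does the number move with the level of theory, and with the medium? Unless the sentence names something else, read every energy as electronic energy at ωB97M-V/def2-TZVP on geometries from B3LYP-D3(BJ)/def2-SVP in the gas phase and every barrier as measured from the reactant at its lowest located minimum. The saddle point has the ester carbonyl group s-trans to the forming C2-C8 double bond, and for this saddle point the calculation gives a barrier of 39.0 kcal/mol above the reactant at its lowest located minimum, in electronic energy at ωB97M-V/def2-TZVP//B3LYP-D3(BJ)/def2-SVP in the gas phase. A second starting point is the minimum at the reactant end of the path, and from that minimum the step shows a barrier of 39.0 kcal/mol above the minimum at the reactant end of the path, in electronic energy at ωB97M-V/def2-TZVP//B3LYP-D3(BJ)/def2-SVP in the gas phase.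

Now the level of theory. Keeping the structures of the saddle point and of the minima on both sides as B3LYP-D3(BJ)/def2-SVP gave them, the barrier in electronic energy above the reactant at its lowest located minimum in the gas phase is 25.0 kcal/mol at B3LYP-D3(BJ)/def2-SVP, 32.8 kcal/mol at M06-2X/6-311+G(d,p), 27.5 kcal/mol at PBE0-D3(BJ)/def2-SVP and 39.0 kcal/mol at ωB97M-V/def2-TZVP. Taken one at a time, in electronic energy in the gas phase, the change from B3LYP-D3(BJ)/def2-SVP to M06-2X/6-311+G(d,p)//B3LYP-D3(BJ)/def2-SVP raises the barrier, counted from the reactant at its lowest located minimum, by 7.8 kcal/mol. In the same way, in electronic energy in the gas phase, the change from B3LYP-D3(BJ)/def2-SVP to PBE0-D3(BJ)/def2-SVP//B3LYP-D3(BJ)/def2-SVP raises the barrier, counted from the reactant at its lowest located minimum, by 2.5 kcal/mol.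

Four continuum treatments of the medium come last. In the first, going from the gas phase to a conductor-like polarizable continuum model of acetonitrile at B3LYP-D3(BJ)/def2-SVP, in electronic energy, raises the barrier, counted from the reactant at its lowest located minimum, by 1.5 kcal/mol. In the second, going from the gas phase to the SMD (solvation model based on density) continuum model of acetonitrile at B3LYP-D3(BJ)/def2-SVP, in electronic energy, moves the barrier, counted from the reactant at its lowest located minimum, by 0.8 kcal/mol: the two values count as about the same. In the third, going from the gas phase to a conductor-like polarizable continuum model of toluene at B3LYP-D3(BJ)/def2-SVP, in electronic energy, moves the barrier, counted from the reactant at its lowest located minimum, by 0.8 kcal/mol: the two values count as about the same. In the fourth, going from the gas phase to the SMD (solvation model based on density) continuum model of toluene at B3LYP-D3(BJ)/def2-SVP, in electronic energy, moves the barrier, counted from the reactant at its lowest located minimum, by 0.2 kcal/mol: the two values count as about the same.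

Where does the step lead? The step has a 4.3 kcal/mol reaction energy between the minima at the two ends of the path, in electronic energy at B3LYP-D3(BJ)/def2-SVP in the gas phase. The calculation assigns it a 15.3 kcal/mol reaction energy between the minima at the two ends of the path, in electronic energy at ωB97M-V/def2-TZVP//B3LYP-D3(BJ)/def2-SVP in the gas phase.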